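`c1ccc(-[c:9]2[n:7][cH:3][cH:11][n:2][n:1]2)cc1.CS[CH:5]=[CH2:10]>>CS[C@H:5]1[C@@H:11]2[CH:3]=[N:7][C@@:9](c3ccccc3)([N:1]=[N:2]2)[CH2:10]1`

`c1ccc(-[c:9]2[n:7][cH:3][cH:11][n:2][n:1]2)cc1.C[Se][CH:5]=[CH2:10]>>C[Se][C@@H:5]1[C@H:11]2[CH:3]=[N:7][C@:9](c3ccccc3)([N:1]=[N:2]2)[CH2:10]1`

The pair shown is made of two reactions of a single class: each time, from left to right as drawn, a Diels-Alder reaction of an azine with an alkene or allene.

The one change between the two drawings is the group on C5: a methylthio group in the methylthio member, a methylseleno group in the methylseleno member. On the left-hand side of each reaction stand two separate molecules. One is the azine, a six-membered ring of three nitrogens, N1, N2 and N7, and three carbons, C3, C9 and C11, with a phenyl group on C9. The other is a small alkene, C5 double-bonded to C10, with C10 a bare methylene end. On the right-hand side of each reaction stands a single bicyclic molecule, with C9 and C11 as its bridgeheads and three two-atom bridges between them: N1 and N2, N7 and C3, C10 and C5. Two bonds form, in both members: C9-C10 and C11-C5. No bond breaks. C10-C5 drops to a single bond. N1-N2 and N7-C3 rise to double bonds. C9-N1, N2-C11, C9-N7 and C3-C11 drop to single bonds. On both sides of each reaction the changed group sits directly on C5, an atom whose bonds change: its sulfur or selenium is bonded to C5, and on the right-hand side C5 also carries the new bond to C11. The methyl carbon of the group is bonded to that sulfur or selenium and to no atom of the bicyclic core.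

Right-hand side less left-hand side, taken between the separate, relaxed molecules of the two sides: that is either member's reaction energy; what is compared throughout is the electronic reaction energy in the gas phase; at neither level is a structure relaxed again: reactants and products stand as optimised at B3LYP-D3(BJ)/def2-SVP; reaction energies are ranked with their signs, the more negative being the lower, and not ranked at 1.0 kcal/mol or less apart.

At B3LYP-D3(BJ)/def2-SVP, -8.1 kcal/mol is computed as the reaction energy of the methylthio member, -9.9 kcal/mol as that of the methylseleno member; the difference comes to 1.8 kcal/mol, and the lower value belongs to the methylseleno member.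

At B3LYP-D3(BJ)/def2-TZVP the methylthio member shows a reaction energy of -2.8 kcal/mol, the methylseleno member one of -5.1 kcal/mol; the difference comes to 2.3 kcal/mol, and the lower value belongs to the methylseleno member.

Run the methylseleno member's reaction forwards and the methylthio member's backwards, on paper: the energy of that exchange is the methylseleno member's reaction energy less the methylthio member's.

The methylthio member's reaction energy shifts by +5.3 kcal/mol between B3LYP-D3(BJ)/def2-SVP and B3LYP-D3(BJ)/def2-TZVP; the methylseleno member's shifts by +4.8 kcal/mol; the difference between the two changes by 0.5 kcal/mol, from -1.8 kcal/mol to -2.3 kcal/mol.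

From 277 reactions of this class 319 pairs were formed and counted: the median sizes are 5.9 kcal/mol for the shift of a reaction energy and 0.6 kcal/mol for the change of a difference; in eight pairs out of ten the change stays at 1.2 kcal/mol or less; ranking is possible at B3LYP-D3(BJ)/def2-SVP for 233 pairs: at B3LYP-D3(BJ)/def2-TZVP the ranking comes out the same in 206, opposite in none, too close to call in 27; this pair was itself counted for the class.

In the case of one more pair from this class, take the difference as it stands at B3LYP-D3(BJ)/def2-SVP and use that value at B3LYP-D3(BJ)/def2-TZVP: eight pairs out of ten stay within 1.2 kcal/mol; the ranking is kept in 206 of 233 ranked pairs; one reaction energy alone shifts by 5.9 kcal/mol in the median, at least double the 0.6 kcal/mol of a difference; whether either level is right in itself, these counts do not say.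

Held against that rule, this pair's difference changes by 0.5 kcal/mol, within the rule's 1.2 kcal/mol; the methylseleno member stays the lower member, at B3LYP-D3(BJ)/def2-SVP and at B3LYP-D3(BJ)/def2-TZVP.

How often such an estimate holds was counted on some computed cases of the class; for further cases it may hold less often.

The reaction energies are better taken from ωB97M-V/def2-TZVP, which on the same geometries gives -13.2 kcal/mol for the methylthio member and -15.1 kcal/mol for the methylseleno member.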